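`N#CC[N:7]=[N+:5]=[N-:2].C[C:4](C)=[CH2:3]`

Student: In this addition of an azide to an alkene, which bonds change, and how high is the climb?

Tutor: Begin with the bonds. N7-C4 forms and N2-C3 forms; these are the only new bonds, and nothing is cut outright. For the names, partner A is `N#CC[N:7]=[N+:5]=[N-:2]`, which bears N2, N5 and N7, and partner B is `[CH2:3]=[C:4](C)C`, which bears C3 and C4. The whole change, with labels, is `N#CC[N:7]=[N+:5]=[N-:2].C[C:4](C)=[CH2:3]>>C[C:4]1(C)[N:7](CC#N)[N:5]=[N:2][CH2:3]1`. In partner A the three nitrogen atoms stand in a chain, N7 then N5 then N2, and N7 carries the methylene group that bears the cyano group. In partner B, C4 carries two methyl groups, while C3 is the plain methylene end. The drawn product joins the substituted nitrogen to the substituted carbon, and the terminal nitrogen to the methylene end, so a ring of five atoms closes. As drawn, C4-C3 drops to a single bond, and so does N7-N5.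

Three questions arise from that drawing. How close have the two pairs of atoms come at the saddle point? How much bonding is there already? Which partner hands electrons to the other?

On distance, the optimised structure of the saddle point shows that N7-C4 at the transition state, 2.25 Å, is longer than N2-C3, 2.11 Å. Both bonds end alike, with N7-C4 at 1.48 Å at the product end of the path and N2-C3 at 1.48 Å.

For the amount of bonding we need a convention: the bond orders are of Wiberg's kind, in the IAO basis and the charges are IAO charges, at B3LYP-D3(BJ)/def2-SVP. With it, the bond order of N2-C3 at the transition state, 0.38, is larger than that of N7-C4, 0.26. The alkene bond appears as C4-C3 with a bond order of 1.52 at the transition state. Averaged over the pair, the two forming bonds have made 33% of their change in bond order on average. Where does that place the saddle point between the two sides? By the calculation's own criterion, the transition state is early. As for the course of the path, along the path the bonds change in one stage.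

Now the direction of electron flow. The frontier orbitals give one view: the gap from the HOMO of partner B to the LUMO of partner A at B3LYP-D3(BJ)/def2-SVP, 5.1 eV, is smaller than the gap from the HOMO of partner A to the LUMO of partner B at B3LYP-D3(BJ)/def2-SVP, 8.4 eV. The charges at the saddle point give the other: partner B has given up 0.13 e of charge at the transition state.

Only now the energies, and again a convention comes before them: unless something else is named, an energy here is an electronic energy at ωB97M-V/def2-TZVP on geometries from B3LYP-D3(BJ)/def2-SVP in the gas phase, and a barrier is counted from the separated molecules. How high is the climb, then? The computed answer is a barrier in electronic energy above the separated molecules at ωB97M-V/def2-TZVP//B3LYP-D3(BJ)/def2-SVP in the gas phase that comes to 18.9 kcal/mol. How much does that figure depend on the functional chosen? A good deal can be read from the spread: keeping the structures of the saddle point and of the minima on both sides as B3LYP-D3(BJ)/def2-SVP gave them, the barrier in electronic energy above the separated molecules in the gas phase is 12.2 kcal/mol at B3LYP-D3(BJ)/def2-SVP, 17.6 kcal/mol at M06-2X/6-311+G(d,p), 15.9 kcal/mol at M06-2X/6-31G(d), 12.4 kcal/mol at PBE0-D3(BJ)/def2-SVP and 18.9 kcal/mol at ωB97M-V/def2-TZVP. And where does the step end? The ring closure finishes with a -32.7 kcal/mol reaction energy in electronic energy between the separate, relaxed molecules of the two sides at ωB97M-V/def2-TZVP//B3LYP-D3(BJ)/def2-SVP in the gas phase.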